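`O=C/[C:7]([CH:8]=[CH2:2])=[CH:6]/[CH:1]=[C:5]=O`

What barrier does this step have at each level of theory on hand, and how far does the number differ from one level to another? Start with the structures. C5 is the ketene carbon of the reactant, doubly bonded to its oxygen and to C1. C1 is joined to C6, a ring-free chain link that carries a double bond to C7. C7 bears the formyl group and also a vinyl group, whose inner carbon is C8 and whose terminal methylene carbon is C2. The two atoms that must meet are therefore the ketene carbon C5 and the methylene carbon C2, at the two ends of a chain of six carbons. The step as drawn is `O=C/[C:7]([CH:8]=[CH2:2])=[CH:6]/[CH:1]=[C:5]=O>>O=C[C:7]1=[CH:8][CH2:2][C:5](=O)[CH:1]=[CH:6]1`.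

The step drawn here, read from left to right, is a six-electron ring closure of a dienylketene to a cyclohexa-2,4-dienone.

As drawn, C5-C2 forms and a six-membered ring closes, with the formyl group on C7 as the ring's one substituent and C5 as the ring's carbonyl carbon. C8-C2, C5-C1 and C6-C7 each drop to a single bond, and C1-C6 and C7-C8 each rise to a double bond.

The saddle point and the minima on both sides were optimised at B3LYP-D3(BJ)/def2-SVP, and each other level enters as a single point on those structures. How high is the saddle point? How much energy separates the two minima? What do the other levels give for each?

Energies are given in electronic energy at B3LYP-D3(BJ)/def2-SVP in the gas phase, unless something else is named, and a barrier is counted from the minimum at the reactant end of the path. The calculation finds a barrier of 5.6 kcal/mol in electronic energy above the minimum at the reactant end of the path at B3LYP-D3(BJ)/def2-SVP in the gas phase. The closed ring comes with a -28.2 kcal/mol reaction energy in electronic energy between the minima at the two ends of the path at B3LYP-D3(BJ)/def2-SVP in the gas phase.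

Next is a change of basis set alone, with the functional kept. This single point yields a barrier of 5.2 kcal/mol in electronic energy above the minimum at the reactant end of the path at B3LYP-D3(BJ)/6-31G(d)//B3LYP-D3(BJ)/def2-SVP in the gas phase. For the two minima it brings a -29.4 kcal/mol reaction energy in electronic energy between the minima at the two ends of the path at B3LYP-D3(BJ)/6-31G(d)//B3LYP-D3(BJ)/def2-SVP in the gas phase. Going from B3LYP-D3(BJ)/def2-SVP to B3LYP-D3(BJ)/6-31G(d)//B3LYP-D3(BJ)/def2-SVP, in electronic energy in the gas phase, moves the barrier, counted from the minimum at the reactant end of the path, by 0.4 kcal/mol, which counts as about the same.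

Now the basis set of the optimisation stays and the functional changes. This single point yields a barrier of 4.8 kcal/mol in electronic energy above the minimum at the reactant end of the path at PBE0-D3(BJ)/def2-SVP//B3LYP-D3(BJ)/def2-SVP in the gas phase. For the two minima it brings a -32.3 kcal/mol reaction energy in electronic energy between the minima at the two ends of the path at PBE0-D3(BJ)/def2-SVP//B3LYP-D3(BJ)/def2-SVP in the gas phase. Going from B3LYP-D3(BJ)/def2-SVP to PBE0-D3(BJ)/def2-SVP//B3LYP-D3(BJ)/def2-SVP, in electronic energy in the gas phase, moves the barrier, counted from the minimum at the reactant end of the path, by 0.8 kcal/mol, which counts as about the same.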